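What can be read off before anything is calculated? In `CCC/[C:3](C)=[S+:5]/[O-:6]` the carbon C3 carries a propyl group and a methyl group and is doubly bonded to S5. S5 in turn carries O6, with a formal positive charge on S5 and a formal negative charge on O6. In `c1cc([C:1]#[CH:9])co1` a triple bond joins C1, which bears the furan ring, to C9, the terminal carbon with its one hydrogen. The ends of the first molecule are thus C3 and O6, and the ends of the alkyne are C1 and C9. The product is a ring of five atoms: C3, S5, O6 and the two alkyne carbons.

What has to be known is which alkyne carbon meets which end. There are two answers. On one path, `CCC/[C:3](C)=[S+:5]/[O-:6].c1cc([C:1]#[CH:9])co1>>CCC[C@@:3]1(C)[S:5][O:6][C:1](c2ccoc2)=[CH:9]1`, C3-C9 forms and O6-C1 forms, and the furan ring ends up on the carbon bonded to oxygen in `CCC[C@]1(C)C=C(c2ccoc2)OS1`. On the other, `CCC/[C:3](C)=[S+:5]/[O-:6].c1cc([C:1]#[CH:9])co1>>CCC[C@:3]1(C)[S:5][O:6][CH:9]=[C:1]1c1ccoc1`, C3-C1 forms and O6-C9 forms, and the furan ring ends up on the carbon bonded to C3 in `CCC[C@:3]1(C)[S:5][O:6][CH:9]=[C:1]1c1ccoc1`. Either way, C3-S5 drops to a single bond and C1-C9 drops to a double bond.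

Which of the two should have the lower barrier? The forecaster reasoned that a carbon with both a propyl and a methyl group would keep its groups apart from the furan ring by meeting the bare C9. The forecaster assumed that the carbon-carbon bond would lead. The forecaster thought that attack of C3 on C9 would leave partial radical or positive character on C1 where the furan ring could delocalise it. It reasoned that attack of C3 on C1 would leave that character on C9 with no stabilisation. The forecaster expected that the path with the substituted carbon at oxygen would have the lower barrier.

Unless something else is named, an energy here is an electronic energy at ωB97M-V/def2-TZVP on geometries from B3LYP-D3(BJ)/def2-SVP in the gas phase, and a barrier is counted from the separated molecules. Concerning the choice of alkyne carbon, the blind forecast that the substituted carbon at oxygen path would have the lower barrier does not hold: the barrier in electronic energy above the separated molecules at ωB97M-V/def2-TZVP//B3LYP-D3(BJ)/def2-SVP in the gas phase on the substituted carbon at oxygen path, 23.8 kcal/mol, and that on the substituted carbon at carbon path, 24.7 kcal/mol, are about the same. What does the difference come to? The barrier in electronic energy above the separated molecules at ωB97M-V/def2-TZVP//B3LYP-D3(BJ)/def2-SVP in the gas phase of the substituted carbon at carbon path and that of the substituted carbon at oxygen path lie 0.9 kcal/mol apart, which counts as about the same. On the two paths as rivals, the substituted carbon at oxygen path and the substituted carbon at carbon path lie too close to name a winner.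

An energy leaves open what the two transition states look like. In both, the reacting atoms form a ring of five atoms. For the charges further on, by bond order is meant the Wiberg bond order in the IAO basis, by charge the IAO charge, at B3LYP-D3(BJ)/def2-SVP. How far have the two new bonds come on each path? The optimised saddle point has C3-C9 at 2.04 Å and O6-C1 at 2.44 Å at the transition state of the substituted carbon at oxygen path. At the transition state of the substituted carbon at oxygen path, C3-C9 is further along than O6-C1. And the rival structure? It has C3-C1 at 2.42 Å and O6-C9 at 1.94 Å at the transition state of the substituted carbon at carbon path. By these lengths, the forecaster's assumption that the carbon-carbon bond would lead does not hold on this path. How far along the path do the two structures stand overall? The transition state is early in both paths.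

Where does the charge sit at the two saddle points? Start with C3. The charge on C3 at the transition state of the substituted carbon at oxygen path, -0.09 e, and that at the transition state of the substituted carbon at carbon path, -0.09 e, are about the same. The oxygen is next. The charge on O6 at the transition state of the substituted carbon at oxygen path, -0.76 e, is more negative than that at the transition state of the substituted carbon at carbon path, -0.66 e. The alkyne carbons remain. On one side the calculation assigns a charge of -0.24 e on C9 at the transition state of the substituted carbon at oxygen path and a charge of 0.03 e on C1. Across the fork it assigns a charge of -0.11 e on C1 at the transition state of the substituted carbon at carbon path and a charge of -0.09 e on C9.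

What do the two product rings come to against the starting molecules? The reaction energy in electronic energy between the separate, relaxed molecules of the two sides at ωB97M-V/def2-TZVP//B3LYP-D3(BJ)/def2-SVP in the gas phase on the substituted carbon at carbon path, -46.8 kcal/mol, is higher than that on the substituted carbon at oxygen path, -49.5 kcal/mol.

A sceptic also asks how far the barrier heights hang on the method. The method behind the geometries comes to a 12.9 kcal/mol barrier in electronic energy above the separated molecules at B3LYP-D3(BJ)/def2-SVP in the gas phase on the substituted carbon at oxygen path. For the rival path that method comes to a 13.9 kcal/mol barrier in electronic energy above the separated molecules at B3LYP-D3(BJ)/def2-SVP in the gas phase on the substituted carbon at carbon path.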